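In the substrate `CCOC(/[CH:2]=[CH:9]/[CH2:3]Sc1n2cncc2cnn1)=O`, C3 carries H3, a sulfur atom that links it to a fused nitrogen-containing ring system, and C9, which is doubly bonded to C2. C2 in turn bears the ethyl ester group. The phthalimide oxyl `O=C1[N:1](C(=O)c2ccccc21)[O:6]` has its radical oxygen O6 on N1, and N1 stands between two carbonyl groups. Written with labels, the step is `c1c2cnnc(S[CH2:3]/[CH:9]=[CH:2]/C(OCC)=O)n2cn1.c1c2C(=O)[N:1]([O:6])C(=O)c2ccc1>>n12cncc1cnnc2S[CH:3]/[CH:9]=[CH:2]/C(OCC)=O.O=C1[N:1](C(=O)c2c1cccc2)[OH:6]`. This is a hydrogen atom transfer to the phthalimide N-oxyl radical. In the drawing, C3-H3 breaks and H3-O6 forms, which leaves the radical centre on C3 in the products.

The forecaster saw the drawings, the bonds that change, the method and the questions, but no number. The forecaster reasoned that a radical at C3 would spread through the double bond into the ester group. It also expected the lone pairs on sulfur to stabilise that radical. The forecaster concluded that the C3-H3 bond should be weak and that the step should be exothermic. It expected the oxyl radical to be electrophilic and the sulfur to donate charge into the transition state. The electron-poor fused ring and the ester group should offset this polar help somewhat. Planarisation at C3 should cost a little as well. The forecaster also pictured the two partners as bound to each other, and it expected part of that binding to be given up at the transition state. The forecaster judged that the transition state should be early, with H3 closer to C3 than to O6.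

How long are the two bonds at the saddle point? The optimised reactant has a C3-H3 distance of 1.09 Å at the reactant end of the path, and the optimised product has H3-O6 at 0.97 Å at the path's end. The saddle point itself has 1.26 Å for H3-O6 and 1.30 Å for C3-H3 in the transition structure. The guess of 1.32 Å for H3-O6 lay 0.06 Å too long. On the breaking bond, the guess of 1.24 Å for C3-H3 was 0.06 Å too short.

What of the bonds beside the reacting atoms? In the carbon chain, the three structures carry C9-C3 at 1.49 Å at the path's start, C9-C3 at 1.45 Å at the saddle and C9-C3 at 1.38 Å at the path's product end. On the oxyl side, they carry N1-O6 at 1.25 Å at the start of the path, N1-O6 at 1.31 Å at the saddle point and N1-O6 at 1.36 Å at the product end of the path.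

How high is the step? Numbers mean gas-phase electronic energy, measured from the complex of the two partners. The neural network potential OrbMol v2 yielded both geometries and energies. The potential was built to copy ωB97M-V with def2-TZVPD. A small network taught on related steps at the potential's target DFT level corrected the electronic energies. The calculation gives a 19.6 kcal/mol barrier. For the height of the step, the blind forecast of 8.0 kcal/mol for the barrier proved 11.6 kcal/mol too low. The products come with an energy of reaction of -0.4 kcal/mol from the first minimum to the last, the products lying together as one complex. A single arrangement and conformer of the partners was followed, and a lower one is not ruled out. Zero-point energy is missing from the electronic energies, and a hydrogen moves in this step.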